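Which groups sit at the reacting atoms of `COc1cccc([S@@:1](=[O:4])[S:6][CH3:2])c1`? S1 carries O4 as a double-bonded oxygen, S6 as a single-bonded sulfur, and a phenyl ring with a methoxy group meta to S1. As drawn, S1 is a stereocentre. S6 bears C2, the carbon of a methyl group, and H2 is one of that group's three hydrogens.

What stands on the other side of the arrow? The products are `COc1cccc([S:1][OH:4])c1` and `[S:6]=[CH2:2]`.

The step drawn here, read from left to right, is a syn elimination of a thiosulfinate over five centres, giving a thiocarbonyl compound and a sulfenic acid.

Which atoms are the five centres? Along the drawn chain they are O4, S1, S6, C2 and H2.

Which bonds change? H2 passes from C2 to O4: H2-C2 breaks and H2-O4 forms. S6-S1 breaks in the same step, and C2-S6 rises to a double bond.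

What does each reacting atom carry in the products? In the sulfenic acid, S1 has two neighbours, the ring carbon and O4, and is no longer a stereocentre. O4 is singly bonded to S1 and bears the former H2. In the thiocarbonyl compound, C2 bears two hydrogens, and S6 has C2 as its one neighbour.

A solvent model enters by single points alone, on the geometries optimised in the gas phase; barriers are told in electronic energy, at B3LYP-D3(BJ)/def2-SVP; the zero of every barrier is the reactant at its lowest located minimum.

This step's barrier is 19.0 kcal/mol in a conductor-like polarizable continuum model of acetonitrile and 18.5 kcal/mol in the SMD (solvation model based on density) continuum model of acetonitrile, a shift of -0.5 kcal/mol with the change of model.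

Among the steps counted for the class, 89 in all, the median of the shifts is -0.5 kcal/mol, and -0.7 kcal/mol to -0.3 kcal/mol is the span of eight in ten; this step belongs to those counted and lies within that span.

As for a further step of this class, to get the barrier in the SMD model of acetonitrile, take 0.5 kcal/mol off the one in the conductor-like model of acetonitrile, plus or minus 0.2 kcal/mol (so far does the span reach from its median); the margin is on the shift alone, not on how true either model is.

For the step at hand, 19.0 kcal/mol less 0.5 kcal/mol gives 18.5 kcal/mol, the very value computed in the SMD model of acetonitrile, to the tenth; without the 0.5 kcal/mol of the rule the gap is 0.5 kcal/mol. A basis as small as def2-SVP describes oxidised sulfur poorly. On the same geometries the more reliable ωB97M-V/def2-TZVP puts this step's gas-phase barrier 11.6 kcal/mol higher than B3LYP-D3(BJ)/def2-SVP does.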